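The forecaster thought of a single ring of atoms on seeing the structures of this step. The step as drawn is `C[Si](C)(C)O/[CH:8]=[CH:5]/[O:7][CH2:9]/[CH:3]=[CH:6]/C>>C[Si](C)(C)O[C@H:8]([C@@H:6](C)[CH:3]=[CH2:9])[CH:5]=[O:7]`.

The step drawn here, read from left to right, is a Claisen-type [3,3]-sigmatropic rearrangement of an allyl vinyl or allyl aryl ether, sulfide or amine.

Which atoms take part? In the reactant a chain runs C8, C5, O7, C9, C3, C6, with the trimethylsilyloxy group on C8 and the methyl group on C6. The two ends of this chain are joined in the product, so the bond C8-C6 forms, and O7-C9 breaks. C5-O7 and C9-C3 each rise to a double bond, while C8-C5 and C3-C6 each drop to a single bond. The forecaster pictured these six atoms as one ring.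

What should the two substituents do to the barrier? The forecaster reasoned that the silyloxy group would act as an oxygen donor on a carbon forming the new bond. Such a donor should raise the energy of the vinyl ether fragment. It should also, the forecaster thought, stabilize partial positive character around C5 and O7, but that premise is probably mistaken, since this fragment is usually enolate-like and partly negative in a Claisen transition state. The forecaster judged that the methyl group would make roughly no net difference. The forecaster concluded that the barrier would lie below that of the unsubstituted parent.

What should the changing bonds look like at the top of the climb? The forecaster expected a strongly exothermic step. It reasoned that a strong carbon-oxygen double bond and a carbon-carbon single bond would replace a carbon-oxygen single bond and a carbon-carbon pi bond. The transition state should therefore come early. The forming bond would still be long, and the breaking bond would be only somewhat stretched from its resting value. The donor should also make the bond-forming side somewhat looser.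

How high is the climb? Unless something else is named, barriers are counted from the minimum at the reactant end of the path and given in electronic energy, in the gas phase, at ωB97M-V/def2-TZVP//B3LYP-D3(BJ)/def2-SVP. The calculation gives a 27.9 kcal/mol barrier at ωB97M-V/def2-TZVP//B3LYP-D3(BJ)/def2-SVP in the gas phase, in electronic energy, above the minimum at the reactant end of the path. The blind forecast of 26.5 kcal/mol for the barrier in electronic energy above the minimum at the reactant end of the path at ωB97M-V/def2-TZVP//B3LYP-D3(BJ)/def2-SVP in the gas phase turned out 1.4 kcal/mol too low, which counts as a hit. Over the whole step there is a reaction energy of -15.6 kcal/mol at ωB97M-V/def2-TZVP//B3LYP-D3(BJ)/def2-SVP in the gas phase, in electronic energy, between the minima at the two ends of the path.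

How long are the two bonds at the saddle point? The carbon-oxygen bond starts out with an O7-C9 distance of 1.42 Å at the reactant end of the path. The optimised saddle point has an O7-C9 distance of 2.01 Å at the transition state. The forecast of 1.95 Å for O7-C9 turned out 0.06 Å too short, which counts as a hit. On the forming side, the same structure has a C8-C6 distance of 2.41 Å. The forecast of 2.30 Å for C8-C6 turned out 0.11 Å too short, which counts as a hit. The finished bond stands at a C8-C6 distance of 1.55 Å at the product end of the path.

How far has each bond come in electronic terms? The bond orders are of Wiberg's kind, in the IAO basis and the charges are IAO charges, at B3LYP-D3(BJ)/def2-SVP. The two bonds in question stand at a bond order of 0.26 for C8-C6 at the transition state and a bond order of 0.37 for O7-C9. C8-C6 has covered 28% of the way to its product bond order, and O7-C9 has covered 60% of the way to its product bond order. Around the ring stand a bond order of 1.43 for C5-O7 and a bond order of 1.44 for C9-C3. Beside them stand a bond order of 1.41 for C8-C5 and a bond order of 1.49 for C3-C6.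

What motion carries the molecule across? The saddle point has a single imaginary frequency of 359i cm-1. Of the stretching of the two forming and breaking bonds in the imaginary mode, O7-C9 makes up 62%. The path runs in one stage, and along the path O7-C9 changes before C8-C6. O7-C9 is further along than C8-C6 at the transition state.

Where on the path does the saddle point lie? On average the two forming and breaking bonds stand at 44% of their change in bond order at the transition state, with a synchronicity of 0.63 at the transition state. The blind forecast that the transition state would be early does not hold: the saddle point is central.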